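What is the barrier of the step `CC(=O)[C:7](C)=[N+:2]=[N-:4].CC(C)[C:1]#[C:8]C>>CC(=O)[C@:7]1(C)[N:2]=[N:4][C:8](C)=[C:1]1C(C)C`, and how does that number shift with the kind of energy and the level?

In the diazo compound `CC(=O)[C:7](C)=[N+:2]=[N-:4]`, C7 carries a methyl group and an acetyl group, and N4 is the terminal nitrogen. In the alkyne `C[C:8]#[C:1]C(C)C`, C1 carries an isopropyl group and C8 a methyl group. The bonds C7-C1 and N4-C8 form, C7-N2 drops to a single bond and C1-C8 drops to a double bond, so a ring of five atoms closes. C7 ends as a ring carbon with its acetyl and methyl groups, next to C1 with its isopropyl group.

As drawn, from left to right, this step is a 1,3-dipolar cycloaddition of a diazo compound to an alkyne.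

From these structures the forecaster reasoned that the acetyl group would draw electron density from the diazo unit. That should make the diazo compound a poorer partner for an alkyne bearing only alkyl groups. It expected those alkyl groups to push in electron density only weakly. The forecaster reasoned that the s-trans transition state would pay for holding the carbonyl out of its coplanar relationship to the dipole. It expected a further cost from the isopropyl group on C1 beside the groups on C7. Both costs should push the barrier above that of simple diazo compounds with lightly substituted alkynes. The reaction energy should be clearly negative. The forecaster reasoned that two pi bonds would be traded for two sigma bonds and that the charge-separated dipole would become neutral ring bonds. It expected the new ring, the lost conjugation of the carbonyl and the compression around C7 to take part of that back.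

Unless something else is named, an energy here is an electronic energy at ωB97M-V/def2-TZVP on geometries from B3LYP-D3(BJ)/def2-SVP in the gas phase and a barrier is counted from the separated molecules. The calculation arrives at a barrier of 18.1 kcal/mol at ωB97M-V/def2-TZVP//B3LYP-D3(BJ)/def2-SVP in the gas phase, in electronic energy, above the separated molecules. The blind forecast of 23.0 kcal/mol for the barrier in electronic energy above the separated molecules at ωB97M-V/def2-TZVP//B3LYP-D3(BJ)/def2-SVP in the gas phase turned out 4.9 kcal/mol too high.

Zero-point energy is the vibrational energy that a molecule keeps even in its lowest vibrational state. With zero-point energy included, the step shows a barrier of 19.2 kcal/mol at ωB97M-V/def2-TZVP//B3LYP-D3(BJ)/def2-SVP in the gas phase, in electronic energy with zero-point energy, above the separated molecules. The next kind of energy gives a barrier of 18.6 kcal/mol at ωB97M-V/def2-TZVP//B3LYP-D3(BJ)/def2-SVP in the gas phase, in enthalpy, above the separated molecules. The saddle point then stands at a barrier of 33.3 kcal/mol at ωB97M-V/def2-TZVP//B3LYP-D3(BJ)/def2-SVP in the gas phase, in free energy (harmonic, 1 atm), above the separated molecules. Treating the low modes separately brings a barrier of 33.4 kcal/mol at ωB97M-V/def2-TZVP//B3LYP-D3(BJ)/def2-SVP in the gas phase, in free energy (low modes after Grimme, 1 atm), above the separated molecules. The change of standard state brings a barrier of 31.4 kcal/mol at ωB97M-V/def2-TZVP//B3LYP-D3(BJ)/def2-SVP in the gas phase, in free energy (harmonic, 1 M), above the separated molecules, and with the low modes treated separately it brings a barrier of 31.5 kcal/mol at ωB97M-V/def2-TZVP//B3LYP-D3(BJ)/def2-SVP in the gas phase, in free energy (low modes after Grimme, 1 M), above the separated molecules.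

The same geometries can also be scored at other levels: the barrier in electronic energy above the separated molecules in the gas phase, always with the saddle point and the minima on both sides as optimised at B3LYP-D3(BJ)/def2-SVP, comes to 14.4 kcal/mol at B3LYP-D3(BJ)/def2-SVP, 23.9 kcal/mol at B3LYP/6-31G(d), 13.0 kcal/mol at B3LYP-D3(BJ)/6-31G(d), 17.1 kcal/mol at PBE0-D3(BJ)/def2-TZVP and 18.1 kcal/mol at ωB97M-V/def2-TZVP. With B3LYP-D3(BJ)/def2-SVP as the reference, B3LYP/6-31G(d)//B3LYP-D3(BJ)/def2-SVP gives a barrier, counted from the separated molecules, that is 9.5 kcal/mol higher, in electronic energy in the gas phase. With B3LYP-D3(BJ)/def2-SVP as the reference, B3LYP-D3(BJ)/6-31G(d)//B3LYP-D3(BJ)/def2-SVP gives a barrier, counted from the separated molecules, that is 1.4 kcal/mol lower, in electronic energy in the gas phase. With B3LYP-D3(BJ)/def2-SVP as the reference, PBE0-D3(BJ)/def2-TZVP//B3LYP-D3(BJ)/def2-SVP gives a barrier, counted from the separated molecules, that is 2.7 kcal/mol higher, in electronic energy in the gas phase.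

The path ends with a reaction energy of -43.1 kcal/mol at ωB97M-V/def2-TZVP//B3LYP-D3(BJ)/def2-SVP in the gas phase, in electronic energy, between the minima at the two ends of the path. The geometries' own level gives a reaction energy of -37.3 kcal/mol at B3LYP-D3(BJ)/def2-SVP in the gas phase, in electronic energy, between the minima at the two ends of the path. The relaxed molecules show a reaction energy of -49.5 kcal/mol at ωB97M-V/def2-TZVP//B3LYP-D3(BJ)/def2-SVP in the gas phase, in electronic energy, between the separate, relaxed molecules of the two sides. The blind forecast of -33.0 kcal/mol for the reaction energy in electronic energy between the separate, relaxed molecules of the two sides at ωB97M-V/def2-TZVP//B3LYP-D3(BJ)/def2-SVP in the gas phase turned out 16.5 kcal/mol too high.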